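Student: In `CC(=O)[CH:8]=[N+:3]=[N-:4].C[C:7](C)=[N:6]CC#N>>CC(=O)[C@@H:8]1[N:3]=[N:4][N:6](CC#N)[C:7]1(C)C`, which bonds change, and how far does the barrier of this step depend on the calculation behind it?

Tutor: Two bonds have to be made, C8-C7 and N4-N6, and no bond breaks outright. The step drawn here, read from left to right, is a 1,3-dipolar cycloaddition of a diazo compound to an imine. Start with the diazo compound `CC(=O)[CH:8]=[N+:3]=[N-:4]`. Its C8 carries one hydrogen and an acetyl group and is double-bonded to N3, and N3 is double-bonded in turn to N4, the end of the chain. As drawn, N3 has the formal positive charge and N4 the formal negative charge. The imine `C[C:7](C)=[N:6]CC#N` has its double bond between C7 and N6. C7 carries two methyl groups, and N6 carries a methylene group that ends in the cyano group.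

Now read the labels across the two molecules. C8-C7 forms between the carbon of the diazo unit and the imine carbon. N4-N6 forms between the end nitrogen of the diazo unit and the imine nitrogen. C8-N3 drops to a single bond, and C7-N6 drops to a single bond. The acetyl group, the two methyl groups and the cyanomethyl group stand outside the reacting atoms and are drawn unchanged on both sides.

What is new in the product `CC(=O)[C@@H:8]1[N:3]=[N:4][N:6](CC#N)[C:7]1(C)C` is a five-membered ring of C8, N3, N4, N6 and C7, with no formal charges: C8 now bears the acetyl group and one hydrogen and is drawn as a stereocentre, C7 bears both methyl groups, and N6 bears the cyanomethyl group.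

Electronic energies in the gas phase, barriers from the separated molecules; both levels on geometries from B3LYP-D3(BJ)/def2-SVP. Between B3LYP-D3(BJ)/def2-SVP and ωB97M-V/def2-TZVP this step's barrier moves by +4.9 kcal/mol: from 18.1 kcal/mol to 23.0 kcal/mol. That move has a median of +3.2 kcal/mol in its class (54 steps computed alike) and runs from +2.0 kcal/mol to +4.2 kcal/mol in eight of ten: this step lies over the upper end of that span. A next step of this class computed alike: its barrier at B3LYP-D3(BJ)/def2-SVP plus the class's median, give or take 1.2 kcal/mol, is what to expect at ωB97M-V/def2-TZVP: it held in eight of ten or more of these steps. For this step the sum did not come within the allowance: 21.3 kcal/mol, 1.7 kcal/mol from its barrier at ωB97M-V/def2-TZVP; without the median added the miss is 4.9 kcal/mol; this step is one of the 54 steps counted.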